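`C[S@@:1](=[N:9]C(=O)c1ccoc1)[C:8](C)(C)[CH3:4]`

Sulfur S1 carries three groups: a methyl group, a tert-butyl group bound through its quaternary carbon C8, and the nitrogen N9, to which it is drawn with a double bond. N9 in turn bears an acyl group, a carbonyl whose carbon is joined to a furan ring at a ring carbon that has no bond to the ring oxygen. C4 is one of the three methyl carbons of the tert-butyl group, and H4 is one of the hydrogens on C4. The reaction as drawn is `C[S@@:1](=[N:9]C(=O)c1ccoc1)[C:8](C)(C)[CH3:4]>>C[S:1][NH:9]C(=O)c1ccoc1.C[C:8](C)=[CH2:4]`.

The step drawn here, read from left to right, is a syn elimination of a sulfilimine over five centres, the nitrogen taking the beta hydrogen, giving an alkene and a sulfenamide.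

Which bonds change between the named atoms? H4-C4 breaks, C8-S1 breaks and H4-N9 forms. In the same step C4-C8 rises to a double bond.

What is new in the products? In `C[S:1][NH:9]C(=O)c1ccoc1`, N9 bears the former H4 beside its acyl group, and S1 has two neighbours, the methyl group and N9, the latter joined by a single bond. In `[CH2:4]=[C:8](C)C`, C4 is a methylene end, and C8 bears the other two methyl groups.

The two barriers told here count from the reactant at its lowest located minimum; in this class one molecule passes through the saddle point; all at B3LYP-D3(BJ)/def2-SVP, geometries and harmonic frequencies too, as an ideal gas at 298.15 K and 1 atm. Three terms lead from the electronic barrier to the free energy of activation: zero-point energy, thermal enthalpy, and minus the temperature times the entropy, each as a change. -3.9 kcal/mol: that is the correction of this step, whose barrier is 20.8 kcal/mol in electronic energy and 16.9 kcal/mol in free energy. One molecule keeps its translation and nearly all its rotation: the entropy term alone comes to -0.2 kcal/mol. With 95 of the class's steps counted the median correction is -3.6 kcal/mol; four in five range from -4.2 kcal/mol to -3.1 kcal/mol; the step told here lies inside that range. To estimate a further step of this class, take 3.6 kcal/mol off its electronic barrier and expect to be within 0.6 kcal/mol, as for at least four in five counted steps. Applied here the rule yields 17.2 kcal/mol, the calculation 16.9 kcal/mol; that leaves 0.3 kcal/mol, which is inside the margin. B3LYP-D3(BJ)/def2-SVP puts this step's electronic barrier too low: on the same geometries ωB97M-V/def2-TZVP gives 33.0 kcal/mol.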